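Notes on a pair, the 3-cyanophenyl member first: `C[Si:9](C)(C)[C:1](c1cccc(C#N)c1)=[O:5]>>C[Si:9](C)(C)[O:5][C:1]c1cccc(C#N)c1`, then the 2-methoxyphenyl member: `COc1ccccc1[C:1](=[O:5])[Si:9](C)(C)C>>COc1ccccc1[C:1][O:5][Si:9](C)(C)C`. The pair shown is made of two reactions of a single class: each time, from left to right as drawn, a 1,2-shift of silicon from carbon to oxygen in an acylsilane.

Same in both reactions: one molecule on the left, one on the right, with the same atoms on each side. On the left stands the acylsilane: C1 carries a double bond to O5, a single bond to Si9 and an aryl ring, and Si9 carries three methyl groups. On the right, Si9 is attached to O5, and C1 has just two bonds, one to O5 and one to the ring. Si9-O5 is the new bond. Si9-C1 is lost, and C1-O5 drops to a single bond. The one thing changed between the members is the aryl group on C1, and it sits directly on C1 on both sides, an atom whose bonds change. In the 3-cyanophenyl member, the cyano group stands on the ring carbon two ring bonds away from the carbon attached to C1. In the 2-methoxyphenyl member, the methoxy oxygen is attached to the ring carbon right next to the carbon attached to C1.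

What is compared throughout is the electronic reaction energy in the gas phase; structures are not part of the comparison: reactants and products are those optimised at B3LYP-D3(BJ)/def2-SVP for both levels; either member's reaction energy is a difference between the reactant and the product, each at its lowest located minimum: right-hand side less left-hand side; lower means more negative or less positive, and a lower member is named only where the two differ by more than 1.0 kcal/mol. For the reaction energy at B3LYP-D3(BJ)/def2-SVP the calculation returns 28.0 kcal/mol for the 3-cyanophenyl member and 30.0 kcal/mol for the 2-methoxyphenyl member; the two differ by 2.0 kcal/mol, with the 3-cyanophenyl member the lower. Taken at B3LYP-D3(BJ)/def2-TZVP, the reaction energy is 24.7 kcal/mol in the 3-cyanophenyl member's case and 26.5 kcal/mol in the 2-methoxyphenyl member's: the 3-cyanophenyl member is lower in reaction energy by 1.8 kcal/mol. The difference, the 2-methoxyphenyl member's reaction energy less the 3-cyanophenyl member's, is itself a reaction energy: that of a formal exchange, the 2-methoxyphenyl member's reaction run forwards and the 3-cyanophenyl member's run backwards. Putting B3LYP-D3(BJ)/def2-TZVP in place of B3LYP-D3(BJ)/def2-SVP shifts the 3-cyanophenyl member's reaction energy by -3.3 kcal/mol and the 2-methoxyphenyl member's by -3.5 kcal/mol; the difference between the two changes by 0.2 kcal/mol, from +2.0 kcal/mol to +1.8 kcal/mol. For this class the count runs over 98 pairs, which draw on 80 reactions: one reaction energy shifts by 3.8 kcal/mol and a pair's difference by 0.1 kcal/mol (median sizes); in eight pairs out of ten the difference changes by 0.5 kcal/mol at most; for the 47 pairs that can be ranked at B3LYP-D3(BJ)/def2-SVP, the ranking at B3LYP-D3(BJ)/def2-TZVP is the same in 43, reversed in none and too close to call in 4; this pair is one of the pairs counted for the class. On a further pair from this class, estimate the difference at B3LYP-D3(BJ)/def2-TZVP by the one at B3LYP-D3(BJ)/def2-SVP; eight times out of ten the two lie within 0.5 kcal/mol; in 43 of the 47 ranked pairs the lower member stays the same; single reaction energies are shifted at least twice as much, 3.8 kcal/mol against 0.1 kcal/mol in the median; the 0.5 kcal/mol reflects how the differences scatter, not how accurate either level is. This pair's own difference changes by 0.2 kcal/mol between the two settings, within the rule's 0.5 kcal/mol; the ranking is the same both times: the 3-cyanophenyl member lies lower at B3LYP-D3(BJ)/def2-SVP and at B3LYP-D3(BJ)/def2-TZVP.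

How often such an estimate holds was counted on some computed cases of the class; for further cases it may hold less often.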